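The question: in `N[CH:8]=[O:5].N/[CH:6]=[CH:1]/O>>N[CH:8]1[O:5][CH:6](N)[CH:1]1O`, with C8-C1 and O5-C6 to be made and with C1-C6 and C8-O5 each to drop to a single bond, how high is the barrier, and what allowance does a next step of its class need?

What changes in this step is this: a carbon-carbon bond forms, a carbon-oxygen bond forms, a carbon-carbon double bond becomes a single bond and a carbon-oxygen double bond becomes a single bond; the class of this step holds steps that start from two molecules, taken from a public data set and computed anew, that share one pattern of such changes with it. The sorting looks at the changing bonds and at which of them share an atom, at nothing beyond in the molecules; the members hold up to 10 non-hydrogen atoms.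

One molecule, `N[CH:8]=[O:5]`, is formamide: C8 carries an amino group and a hydrogen and is double-bonded to the carbonyl oxygen O5. The other, `N/[CH:6]=[CH:1]/O`, is an enol with an amino substituent: C6 carries an amino group and a hydrogen, C1 carries a hydroxyl group and a hydrogen, and the two groups are drawn trans across the C1-C6 double bond. The new bond C8-C1 joins the carbonyl carbon to the hydroxyl-bearing alkene carbon, and the new bond O5-C6 joins the carbonyl oxygen to the amino-bearing alkene carbon. The product, `N[CH:8]1[O:5][CH:6](N)[CH:1]1O`, is an oxetane with a new ring of four atoms: O5 is flanked by C8 and C6, each bearing an amino group and a hydrogen, and C1 bears the hydroxyl group and a hydrogen.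

The geometries come from B3LYP-D3(BJ)/def2-SVP; the barriers, electronic energies in the gas phase, count from the separated molecules. Between B3LYP-D3(BJ)/def2-SVP and ωB97M-V/def2-TZVP this step's barrier moves by +0.7 kcal/mol: from 40.8 kcal/mol to 41.5 kcal/mol. The class's own record, 193 steps computed alike: a median move of +1.0 kcal/mol, eight of ten from -0.5 kcal/mol to +3.1 kcal/mol: this step lies inside that span. A median move of +1.0 kcal/mol is less than the scatter around it: the allowance counts for more than the median; for a next step of this class computed alike, add the class's median to its barrier at B3LYP-D3(BJ)/def2-SVP and allow 2.1 kcal/mol either way for the barrier at ωB97M-V/def2-TZVP: the sum lay that near in eight of ten or more of the steps counted. If nothing is added, this step's barrier at B3LYP-D3(BJ)/def2-SVP is 0.7 kcal/mol off the one at ωB97M-V/def2-TZVP; the sum with the median, 41.8 kcal/mol, is 0.3 kcal/mol off, within the allowance. This step is one of the 193 steps counted.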